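Which bonds have to be made and broken in `C[S@:5](=[O:2])[S:1][CH2:9]c1cccc(C(F)(F)F)c1>>C[S:5][OH:2].FC(F)(F)c1cccc([CH:9]=[S:1])c1`, and how is the barrier of this step stated?

One bond has to form, H9-O2, and two have to break, H9-C9 and S1-S5.

As drawn, from left to right, this step is a syn elimination of a thiosulfinate over five centres, giving a thiocarbonyl compound and a sulfenic acid.

Let us take this slowly and start with the one molecule on the left, `C[S@:5](=[O:2])[S:1][CH2:9]c1cccc(C(F)(F)F)c1`. S5 is a stereocentre, and it carries three groups as drawn: a methyl group, O2 through a double bond, and S1 through a single bond. S1 has two neighbours, S5 and C9. C9 is a methylene carbon, bearing H9, a second hydrogen and a benzene ring. That ring carries a trifluoromethyl group meta to C9. Now follow the hydrogen: H9 leaves C9 and ends up on O2. At the saddle point, the reacting atoms H9, O2, S5, S1 and C9 form a ring of five atoms. Breaking S1-S5 divides the molecule into two products. In the first, `C[S:5][OH:2]`, S5-O2 drops to a single bond; O2 now bears the former H9, and S5 bears the methyl group and O2. In the second, `FC(F)(F)c1cccc([CH:9]=[S:1])c1`, C9-S1 rises to a double bond; S1 is now a terminal atom, and C9 bears one hydrogen, the benzene ring and S1.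

In this class one molecule passes through the saddle point; its barriers here are measured from the reactant at its lowest located minimum, at B3LYP-D3(BJ)/def2-SVP, gas phase, on that level's own geometries and harmonic frequencies.

A barrier with zero-point energy is the electronic barrier plus the change in the energy that vibrations retain at absolute zero.

On this step a correction of -3.7 kcal/mol links the electronic barrier, 15.8 kcal/mol, to the barrier with zero-point energy, 12.1 kcal/mol.

Over 96 counted steps of the class: a median correction of -3.5 kcal/mol, -3.9 kcal/mol to -3.3 kcal/mol for four in five; this step's correction lies inside that range.

To estimate a further step of this class, take 3.5 kcal/mol off its electronic barrier and expect to be within 0.4 kcal/mol, as for at least four in five counted steps.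

Checked on this step itself: 12.3 kcal/mol from the rule, 12.1 kcal/mol from the calculation, a distance of 0.2 kcal/mol, inside the margin. The def2-SVP basis is too small for the bonds of oxidised sulfur. On the same geometries the more reliable ωB97M-V/def2-TZVP gives this step an electronic barrier of 25.6 kcal/mol.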